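Bonds to be made and broken, by atom label, in this reaction: `C[c:6]1[n:8][n:3][cH:10][n:2][n:5]1.COC(=O)O[CH:9]=[CH2:4]>>COC(=O)O[C@@H:9]1[C@@:6]2(C)[N:8]=[N:3][C@H:10]([N:2]=[N:5]2)[CH2:4]1`. The step drawn here, read from left to right, is a Diels-Alder reaction of an azine with an alkene.

Two bonds have to be made, C6-C9 and C10-C4, and nothing is broken outright. The rest of the work is change of bond order along the two rings of atoms involved. The azine is a six-membered ring running C6, N8, N3, C10, N2, N5, with four nitrogens and two carbons. The nitrogens stand in two adjacent pairs, N8 with N3 and N2 with N5, and C6 and C10 are para to each other, each flanked by two nitrogens. C6 bears a methyl group and C10 bears a hydrogen. The alkene is methyl vinyl carbonate, with C9 and C4 as its two carbons. C9 bears one hydrogen and the oxygen of the carbonate, whose carbonyl carbon carries a methoxy group; C4 is a methylene end. So the ring carbon with the methyl group meets the alkene carbon with the oxygen, and the ring carbon with the hydrogen meets the methylene end. C9-C4 drops to a single bond. C6-N5, C6-N8, N2-C10 and N3-C10 each drop to a single bond, while N5-N2 and N8-N3 each rise to a double bond.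

New in the product is a bicyclic cage of three six-membered rings: C6 and C10 are the bridgeheads, linked through N8 and N3, through N5 and N2, and through C9 and C4. C6 now bears the methyl group, N8, N5 and C9; C10 bears its hydrogen, N3, N2 and C4. C9 has its hydrogen and the carbonate oxygen beside C6 and C4, and C4 is a ring methylene.

Electronic energies in the gas phase, barriers from the separated molecules; both levels on geometries from B3LYP-D3(BJ)/def2-SVP. This step's barrier reads 12.8 kcal/mol at B3LYP-D3(BJ)/def2-SVP and 17.9 kcal/mol at B3LYP-D3(BJ)/def2-TZVP, a move by +5.1 kcal/mol. Eight of ten of the 221 steps of its class computed alike show a move between +3.6 kcal/mol and +5.5 kcal/mol, with a median of +4.3 kcal/mol: this step lies inside that span. The barrier at B3LYP-D3(BJ)/def2-SVP with the class's median added came within 1.2 kcal/mol of the barrier at B3LYP-D3(BJ)/def2-TZVP in eight of ten or more of these steps: allow for as much on a next step of the class. For this step the sum is 17.1 kcal/mol and the barrier at B3LYP-D3(BJ)/def2-TZVP 17.9 kcal/mol: 0.8 kcal/mol apart, within the allowance.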